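For the step `CC(C)O[C:4](=[O:6])[CH:9]=[C:10]=[O:1].CC(=O)OC[CH:8]=[O:7]>>CC(=O)OC[C@H:8]1[O:6][C:4](OC(C)C)=[CH:9][C:10](=[O:1])[O:7]1`, how high is the barrier, and what does that word stand for when one saddle point carries several numbers?

Two bonds have to be made, O6-C8 and C10-O7, and each joins one reactant to the other. None of the drawn bonds breaks outright: C8-O7 drops to a single bond, O6-C4 drops to a single bond, C9-C10 drops to a single bond, and C4-C9 rises to a double bond. In the ketene, C4 carries O6 and the isopropoxy group, and C9 links C4 to C10, which carries O1. In the aldehyde, C8 and O7 form the carbonyl group, attached to a methylene that bears the acetoxy group. The drawn product holds a ring of six atoms. The step drawn here, read from left to right, is a [4+2] cycloaddition of an alpha-oxoketene with a carbonyl compound to a 1,3-dioxin-4-one.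

What is open can be put plainly. How high does the saddle point stand in bare electronic energy? Where does it stand in each of the other kinds of energy? And where does the step lead?

The convention comes before any number: barriers are counted from the separated molecules; unless something else is named they are given in electronic energy, in the gas phase, at ωB97M-V/def2-TZVP//B3LYP-D3(BJ)/def2-SVP. The bare figure for this step is a barrier of 4.6 kcal/mol in electronic energy above the separated molecules at ωB97M-V/def2-TZVP//B3LYP-D3(BJ)/def2-SVP in the gas phase. Every number that comes now belongs to the same saddle point, and only the quantity counted changes.

The zero-point term enters at the next rung, which has a barrier of 6.6 kcal/mol in electronic energy with zero-point energy above the separated molecules at ωB97M-V/def2-TZVP//B3LYP-D3(BJ)/def2-SVP in the gas phase. Going from electronic energy to electronic energy with zero-point energy at B3LYP-D3(BJ)/def2-SVP in the gas phase raises the barrier, counted from the separated molecules, by 1.9 kcal/mol. Enthalpy is the rung above that, with a barrier of 5.9 kcal/mol in enthalpy above the separated molecules at ωB97M-V/def2-TZVP//B3LYP-D3(BJ)/def2-SVP in the gas phase. Going from electronic energy to enthalpy at B3LYP-D3(BJ)/def2-SVP in the gas phase raises the barrier, counted from the separated molecules, by 1.2 kcal/mol.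

The free energy of activation is the free-energy difference between the saddle point and the reactants in their standard state, the quantity that enters a rate expression. The harmonic treatment comes here, and the calculation assigns the step a barrier of 20.4 kcal/mol in free energy (harmonic, 1 atm) above the separated molecules at ωB97M-V/def2-TZVP//B3LYP-D3(BJ)/def2-SVP in the gas phase. Going from electronic energy to free energy (harmonic, 1 atm) at B3LYP-D3(BJ)/def2-SVP in the gas phase raises the barrier, counted from the separated molecules, by 15.8 kcal/mol. A separate treatment of the low modes gives a barrier of 21.2 kcal/mol in free energy (low modes after Grimme, 1 atm) above the separated molecules at ωB97M-V/def2-TZVP//B3LYP-D3(BJ)/def2-SVP in the gas phase. Going from electronic energy to free energy (low modes after Grimme, 1 atm) at B3LYP-D3(BJ)/def2-SVP in the gas phase raises the barrier, counted from the separated molecules, by 16.5 kcal/mol.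

The standard state is the remaining choice. With the harmonic treatment, the step now has a barrier of 18.5 kcal/mol in free energy (harmonic, 1 M) above the separated molecules at ωB97M-V/def2-TZVP//B3LYP-D3(BJ)/def2-SVP in the gas phase. Going from electronic energy to free energy (harmonic, 1 M) at B3LYP-D3(BJ)/def2-SVP in the gas phase raises the barrier, counted from the separated molecules, by 13.9 kcal/mol. The low-mode treatment in that state yields a barrier of 19.3 kcal/mol in free energy (low modes after Grimme, 1 M) above the separated molecules at ωB97M-V/def2-TZVP//B3LYP-D3(BJ)/def2-SVP in the gas phase. Going from electronic energy to free energy (low modes after Grimme, 1 M) at B3LYP-D3(BJ)/def2-SVP in the gas phase raises the barrier, counted from the separated molecules, by 14.6 kcal/mol.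

Where does the step lead? The path ends with a -14.0 kcal/mol reaction energy in electronic energy between the minima at the two ends of the path at ωB97M-V/def2-TZVP//B3LYP-D3(BJ)/def2-SVP in the gas phase. The same path shows a -13.7 kcal/mol reaction energy in electronic energy between the minima at the two ends of the path at B3LYP-D3(BJ)/def2-SVP in the gas phase.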